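`CC(=O)O[C:4]1=[C:6](Cl)[C:5](=[O:9])[C:7](=[O:10])[O:3]1`

Look at what sits on the ring: an acetoxy group on C4, a chlorine on C6, and two neighbouring carbonyl groups at C5 and C7, with O3 linking C7 back to C4. Counting round the drawing gives a five-membered ring of O3, C4, C6, C5 and C7.

The step as drawn is `CC(=O)O[C:4]1=[C:6](Cl)[C:5](=[O:9])[C:7](=[O:10])[O:3]1>>CC(=O)O[C:4]([C:6](Cl)=[C:5]=[O:9])=[O:3].[C-:7]#[O+:10]`.

C7, with its oxygen O10, is held in the ring by two bonds. Both go: O3-C7 breaks and C7-C5 breaks, and C7 leaves with O10 as a small gas molecule. The ring is open now, and the remaining atoms have to rearrange their bonds. O3-C4 rises to a double bond, C6-C4 drops to a single bond, and C5-C6 rises to a double bond; in the departing molecule, C7-O10 rises to a triple bond. The acetoxy group stays on C4 and the chlorine stays on C6. The step drawn here, read from left to right, is a loss of carbon monoxide from a furan-2,3-dione to an alpha-oxoketene.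

As a chemist planning around this step, I have two questions. How high is the barrier? And how much does that number depend on the level chosen? The saddle point and the minima on both sides were optimised once, at B3LYP-D3(BJ)/def2-SVP, and each other level is a single point on those structures. The level is B3LYP-D3(BJ)/def2-SVP in the gas phase and the energies are given in electronic energy, unless something else is named; a barrier is counted from the reactant at its lowest located minimum.

The starting figure is a barrier in electronic energy above the reactant at its lowest located minimum at B3LYP-D3(BJ)/def2-SVP in the gas phase that comes to 22.8 kcal/mol. Next comes a barrier in electronic energy above the reactant at its lowest located minimum at B3LYP/def2-SVP//B3LYP-D3(BJ)/def2-SVP in the gas phase that comes to 22.4 kcal/mol. The third level gives a barrier in electronic energy above the reactant at its lowest located minimum at ωB97X-D/def2-TZVP//B3LYP-D3(BJ)/def2-SVP in the gas phase that comes to 24.3 kcal/mol.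

What about the balance between the two sides of the drawing? The calculation has a reaction energy in electronic energy between the separate, relaxed molecules of the two sides at B3LYP-D3(BJ)/def2-SVP in the gas phase that comes to 15.3 kcal/mol. Beside it stands a reaction energy in electronic energy between the separate, relaxed molecules of the two sides at B3LYP/def2-SVP//B3LYP-D3(BJ)/def2-SVP in the gas phase that comes to 11.6 kcal/mol. The third entry is a reaction energy in electronic energy between the separate, relaxed molecules of the two sides at ωB97X-D/def2-TZVP//B3LYP-D3(BJ)/def2-SVP in the gas phase that comes to 10.7 kcal/mol.

Back to the barrier: how far apart do the levels put it? Going from B3LYP-D3(BJ)/def2-SVP to B3LYP/def2-SVP//B3LYP-D3(BJ)/def2-SVP, in electronic energy in the gas phase, moves the barrier, counted from the reactant at its lowest located minimum, by 0.4 kcal/mol, which counts as about the same. Going from B3LYP-D3(BJ)/def2-SVP to ωB97X-D/def2-TZVP//B3LYP-D3(BJ)/def2-SVP, in electronic energy in the gas phase, raises the barrier, counted from the reactant at its lowest located minimum, by 1.5 kcal/mol.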